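`O=[C:10]1[O:4][C@@H:8]2[CH:3]=[CH:2][C@@:11]1(F)[CH:6]=[CH:9]2>>O=[C:10]=[O:4].F[c:11]1[cH:2][cH:3][cH:8][cH:9][cH:6]1`

`O=[C:10]1[O:4][C@@H:8]2[CH:3]=[CH:2][C@@:11]1(F)[C:6](c1ccc(C(F)(F)F)cc1)=[CH:9]2>>O=[C:10]=[O:4].FC(F)(F)c1ccc(-[c:6]2[c:11](F)[cH:2][cH:3][cH:8][cH:9]2)cc1`

Taken from left to right as drawn, the one reaction is a retro-Diels-Alder loss of carbon dioxide from the bicyclic adduct of a 2-pyrone and an alkyne and so is the other.

Same in both reactions: the left-hand side is one bicyclic lactone, with a fluorine on bridgehead C11 and a hydrogen on bridgehead C8. Three bridges link C8 and C11: O4-C10, C3-C2 and C9-C6. The right-hand side is always carbon dioxide plus a benzene ring built from C11, C2, C3, C8, C9 and C6.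

Bond changes, once for both. C11-C10 breaks and C8-O4 breaks. C10 and O4 end up in the carbon dioxide, where O4-C10 rises to a double bond. C11-C2, C11-C6, C3-C8 and C8-C9, drawn single on the left, gain double-bond character as bonds of the benzene ring. C2-C3 and C6-C9, drawn double on the left, are bonds of that same ring on the right.

The one changed group sits on C6. The hydrogen member has a hydrogen there, so its right-hand side is carbon dioxide plus fluorobenzene. The 4-(trifluoromethyl)phenyl member has that aryl group there, so its benzene ring carries the group on C6.

Position on the left: C6 is an end of C11-C6 and C6-C9, and it is next to C11, an end of the broken C11-C10. C8 lies two bonds from C6, through C9. Position on the right: C6 is the ring atom next to C11, which holds the fluorine.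

Both reaction energies are defined alike: the difference between the separate, relaxed molecules of the two sides, with the left-hand side subtracted; reactants and products keep the structures optimised at B3LYP-D3(BJ)/def2-SVP, at whichever level their energy is computed; a difference of 1.0 kcal/mol or less is too close to call; above that, the lower reaction energy is the more negative or less positive one; neither the kind of energy nor the medium changes: each number is an electronic reaction energy in the gas phase.

At B3LYP-D3(BJ)/def2-SVP the reaction energy of the hydrogen member is -53.5 kcal/mol and that of the 4-(trifluoromethyl)phenyl member -50.9 kcal/mol: a difference of 2.6 kcal/mol, and the hydrogen member lies lower.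

At B3LYP-D3(BJ)/def2-TZVP, -58.3 kcal/mol is computed as the reaction energy of the hydrogen member, -56.3 kcal/mol as that of the 4-(trifluoromethyl)phenyl member, so that the hydrogen member lies 2.0 kcal/mol lower.

Run the 4-(trifluoromethyl)phenyl member's reaction forwards and the hydrogen member's backwards, on paper: the energy of that exchange is the 4-(trifluoromethyl)phenyl member's reaction energy less the hydrogen member's.

From B3LYP-D3(BJ)/def2-SVP to B3LYP-D3(BJ)/def2-TZVP, -4.8 kcal/mol is the shift of the hydrogen member's reaction energy and -5.4 kcal/mol that of the 4-(trifluoromethyl)phenyl member's; the difference between the two changes by 0.6 kcal/mol, from +2.6 kcal/mol to +2.0 kcal/mol.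

For this class the count runs over 326 pairs, which draw on 245 reactions: by size, reaction energies shift by 5.4 kcal/mol in the median and differences change by 0.3 kcal/mol; eight in ten differences change by no more than 0.5 kcal/mol; of 247 pairs with a lower member at B3LYP-D3(BJ)/def2-SVP, that member is still the lower at B3LYP-D3(BJ)/def2-TZVP in 228, the other one in none, and the call is too close in 19; this pair was itself counted.

Looking ahead to the next pair of this class, no correction is applied: the difference at B3LYP-D3(BJ)/def2-SVP is taken over at B3LYP-D3(BJ)/def2-TZVP, and eight times out of ten that misses by 0.5 kcal/mol or less; in 228 of the 247 ranked pairs the lower member stays the same; the 0.3 kcal/mol of a difference compares with 5.4 kcal/mol for a reaction energy on its own: at least double; whether either level is right in itself, these counts do not say.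

This pair's own difference changes by 0.6 kcal/mol between the two settings, outside the rule's 0.5 kcal/mol; the ranking is the same both times: the hydrogen member lies lower at B3LYP-D3(BJ)/def2-SVP and at B3LYP-D3(BJ)/def2-TZVP.

How often such an estimate holds was counted on some computed cases of the class; for further cases it may hold less often.

On the same geometries the more reliable ωB97M-V/def2-TZVP gives reaction energies of -48.9 kcal/mol for the hydrogen member and -47.2 kcal/mol for the 4-(trifluoromethyl)phenyl member.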